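`C[C:9](C)=[N+:3]=[N-:1].CS(=O)(=O)[C:6](C)=[CH2:8]>>CS(=O)(=O)[C@:6]1(C)[N:1]=[N:3][C:9](C)(C)[CH2:8]1`

`C[C:9](C)=[N+:3]=[N-:1].C[C:6](C)=[CH2:8]>>C[C:9]1(C)[N:3]=[N:1][C:6](C)(C)[CH2:8]1`

The pair shown is made of two reactions of a single class: from left to right as drawn, a 1,3-dipolar cycloaddition of a diazo compound to an alkene each time.

Both reactions use the same diazo compound on the left-hand side: C9 carries two methyl groups and is double-bonded to N3, and N3 is double-bonded to the terminal N1, with a formal plus on N3 and a formal minus on N1. The two alkene partners also share a frame: a methylene end, C8, double-bonded to C6, and one methyl group on C6. On the right-hand side of each reaction stands a single molecule with a ring of five atoms: C9, C8, C6, N1 and N3. The formal charges are gone there. Two bonds form, C9-C8 and N1-C6, and these close the ring. C9-N3 drops to a single bond, and C8-C6 drops to a single bond. The one group that changes is the second substituent on C6. In the methylsulfonyl member it is a methylsulfonyl group, attached through sulfur; in the methyl member it is a methyl group. On the left-hand side that group sits directly on C6, an alkene carbon. On the right-hand side it sits directly on C6 again, now a ring carbon that holds the new bond to N1.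

The structures of reactants and products were optimised once, at B3LYP-D3(BJ)/def2-SVP, and both levels use them; lower means more negative or less positive, and a lower member is named only where the two differ by more than 1.0 kcal/mol; gas phase and electronic energy are common to the four reaction energies; right-hand side less left-hand side, taken between the separate, relaxed molecules of the two sides: that is either member's reaction energy.

At B3LYP-D3(BJ)/def2-SVP, -42.0 kcal/mol is computed as the reaction energy of the methylsulfonyl member, -36.2 kcal/mol as that of the methyl member; the two differ by 5.8 kcal/mol, with the methylsulfonyl member the lower.

Taken at B3LYP-D3(BJ)/def2-TZVP, the reaction energy is -35.4 kcal/mol in the methylsulfonyl member's case and -32.4 kcal/mol in the methyl member's: the methylsulfonyl member is lower in reaction energy by 3.0 kcal/mol.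

The difference, the methyl member's reaction energy less the methylsulfonyl member's, is itself a reaction energy: that of a formal exchange, the methyl member's reaction run forwards and the methylsulfonyl member's run backwards.

Between B3LYP-D3(BJ)/def2-SVP and B3LYP-D3(BJ)/def2-TZVP the shifts in reaction energy are +6.6 kcal/mol for the methylsulfonyl member, +3.8 kcal/mol for the methyl member; the difference between the two changes by 2.8 kcal/mol, from +5.8 kcal/mol to +3.0 kcal/mol.

In this class, where 132 pairs of 150 reactions are counted, by size, reaction energies shift by 4.3 kcal/mol in the median and differences change by 0.6 kcal/mol; eight in ten differences change by no more than 1.1 kcal/mol; 92 pairs can be ranked at B3LYP-D3(BJ)/def2-SVP, and at B3LYP-D3(BJ)/def2-TZVP the ranking is unchanged in 80, reversed in none and lost, as too close, in 12; that count includes this pair.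

If the pair is a new one of this class, estimate the difference at B3LYP-D3(BJ)/def2-TZVP by the one at B3LYP-D3(BJ)/def2-SVP; eight times out of ten the two lie within 1.1 kcal/mol; the lower member stays the lower in 80 of 92 pairs that can be ranked; the 0.6 kcal/mol of a difference compares with 4.3 kcal/mol for a reaction energy on its own: at least double; the 1.1 kcal/mol reflects how the differences scatter, not how accurate either level is.

This pair's own difference changes by 2.8 kcal/mol between the two settings, outside the rule's 1.1 kcal/mol; the ranking is the same both times: the methylsulfonyl member lies lower at B3LYP-D3(BJ)/def2-SVP and at B3LYP-D3(BJ)/def2-TZVP.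

How often such an estimate holds was counted on some computed cases of the class; for further cases it may hold less often.

B3LYP-D3(BJ)/def2-TZVP puts the reaction energies too high: on the same geometries ωB97M-V/def2-TZVP gives -46.3 kcal/mol for the methylsulfonyl member and -43.8 kcal/mol for the methyl member.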